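Both paths start from the same two molecules, the sulfine `CC(=O)/[C:9](C)=[S+:2]/[O-:5]` and the alkyne `FC[C:3]#[CH:1]`. In the sulfine, C9 carries an acetyl group and a methyl group and is doubly bonded to S2, and S2 in turn carries O5. The drawing puts a positive formal charge on S2 and a negative one on O5. In the alkyne, C3 carries the fluoromethyl group and C1 carries a hydrogen, and these two carbons share the triple bond. Both paths attach the ends of the chain C9, S2, O5 to the two alkyne carbons. Each product is a neutral ring of five atoms: C9, S2, O5, C1 and C3. On both paths, C9-S2 drops to a single bond and C1-C3 drops to a double bond.

The fork lies in which alkyne carbon meets which end of the chain. The substituted carbon at oxygen path, `CC(=O)/[C:9](C)=[S+:2]/[O-:5].FC[C:3]#[CH:1]>>CC(=O)[C@@:9]1(C)[S:2][O:5][C:3](CF)=[CH:1]1`, joins C9 to C1 and O5 to C3. In the product, `CC(=O)[C@:9]1(C)[CH:1]=[C:3](CF)[O:5][S:2]1`, the carbon with the fluoromethyl group stands next to O5, and the carbon with the hydrogen stands next to C9. The substituted carbon at oxygen path: this sulfine has two forms, and this step starts from the one with the larger group on carbon across from the oxygen; its barrier and reaction energy count from that form alone. The substituted carbon at carbon path, `CC(=O)/[C:9](C)=[S+:2]/[O-:5].FC[C:3]#[CH:1]>>CC(=O)[C@@:9]1(C)[S:2][O:5][CH:1]=[C:3]1CF`, reverses the pairing and joins C9 to C3 and O5 to C1. In its product, `CC(=O)[C@@:9]1(C)[S:2][O:5][CH:1]=[C:3]1CF`, the carbon with the fluoromethyl group stands next to C9, and the carbon with the hydrogen stands next to O5. The substituted carbon at carbon path: this sulfine has two forms, and this step starts from the one with the larger group on carbon across from the oxygen; its barrier and reaction energy count from that form alone.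

Three questions are open. How far have the new bonds come at each transition state? How evenly do the two new bonds of a path grow? Which pairing meets the lower barrier?

In each transition state the reacting atoms form a ring of five atoms. Each is s-trans: the non-reacting carbonyl group on C9 has its oxygen on the side of its bond to C9 away from the double bond C9-S2. Progress along a bond is read from its order, and the bond orders are of Wiberg's kind, in the IAO basis, at B3LYP-D3(BJ)/def2-SVP.

Take the pairing that joins O5 to C3. The optimised structure has lengths of 2.15 Å for C9-C1 and 2.19 Å for O5-C3 at the transition state of the substituted carbon at oxygen path. On average the two forming bonds stand at 31% of their change in bond order, with a synchronicity of 0.83 at the transition state of the substituted carbon at oxygen path.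

Now the pairing that joins O5 to C1. Its saddle point has lengths of 2.31 Å for C9-C3 and 2.05 Å for O5-C1 at the transition state of the substituted carbon at carbon path. On average the two forming bonds stand at 31% of their change in bond order, with a synchronicity of 0.96 at the transition state of the substituted carbon at carbon path.

Energy comes next. Energies are given in electronic energy at ωB97M-V/def2-TZVP//B3LYP-D3(BJ)/def2-SVP in the gas phase and a barrier is counted from the separated molecules, unless something else is named. For the two saddle points, from the substituted carbon at carbon path to the substituted carbon at oxygen path the barrier in electronic energy above the separated molecules at ωB97M-V/def2-TZVP//B3LYP-D3(BJ)/def2-SVP in the gas phase goes down by 1.9 kcal/mol, from 23.5 kcal/mol to 21.6 kcal/mol. On the question of the fork, the substituted carbon at oxygen path is favoured over the substituted carbon at carbon path, of the paths computed.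

What separates the two transition states? Their place along the reaction coordinate is one thing to check: the transition state is early in both paths. The extent of bond formation is another, and the mean share of their change in bond order that the two forming bonds have made at the transition state of the substituted carbon at carbon path, 31%, and that at the transition state of the substituted carbon at oxygen path, 31%, are about the same. Then comes the balance between the two new bonds. The synchronicity at the transition state of the substituted carbon at carbon path, 0.96, is larger than that at the transition state of the substituted carbon at oxygen path, 0.83. How do the two new bonds compare on the pairing that joins O5 to C1? O5-C1 and C9-C3 are about equally far along at the transition state of the substituted carbon at carbon path.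

What of the two ring products? The reaction energy in electronic energy between the separate, relaxed molecules of the two sides at ωB97M-V/def2-TZVP//B3LYP-D3(BJ)/def2-SVP in the gas phase on the substituted carbon at oxygen path, -51.9 kcal/mol, is lower than that on the substituted carbon at carbon path, -50.7 kcal/mol. One further pair of barriers comes from the method that supplied the geometries: the barrier in electronic energy above the separated molecules at B3LYP-D3(BJ)/def2-SVP in the gas phase on the substituted carbon at carbon path, 13.3 kcal/mol, is higher than that on the substituted carbon at oxygen path, 11.9 kcal/mol.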